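Here is your reaction, with the reacting atoms numbered: `[CH:5]1=[CH:9][CH2:7][S:3][CH:1]=[CH:2]1>>[CH:5](/[CH:9]=[CH2:7])=[CH:2]/[CH:1]=[S:3]`. What sits around the sulfur on the left? S3 belongs to a six-membered ring and has two carbon neighbours: C7, a methylene carbon, and C1, a ring carbon with one hydrogen that is double-bonded to C2. C7 is joined to C9, and C9 carries the other ring double bond, to C5. A single bond joins C5 to C2.

Now read across to the right-hand side. What must change? S3-C7 breaks. S3-C1 rises to a double bond, C7-C9 rises to a double bond, and C5-C2 rises to a double bond. C9-C5 drops to a single bond, and C2-C1 drops to a single bond. You are left with an open chain, with sulfur at one end and a methylene end at the other.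

As drawn, from left to right, this step is a six-electron ring opening of a 2H-thiopyran, in which the bond from sulfur to the saturated ring carbon breaks, to an open-chain thiocarbonyl compound with a cis middle double bond.

So you have two questions. How high is the saddle point on this path? And what number does each level of theory give for it? The saddle point and the minima on both sides were optimised at B3LYP-D3(BJ)/def2-SVP in the gas phase, and every other level here is a single point on those structures. What follows is electronic energy at B3LYP-D3(BJ)/def2-SVP in the gas phase wherever nothing else is named, with each barrier counted from the reactant at its lowest located minimum.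

Start with the level of the geometries. For the saddle point, the calculation finds a barrier of 24.1 kcal/mol at B3LYP-D3(BJ)/def2-SVP in the gas phase, in electronic energy, above the reactant at its lowest located minimum. And the end of the path? From ring to open chain, you have a 12.9 kcal/mol reaction energy at B3LYP-D3(BJ)/def2-SVP in the gas phase, in electronic energy, between the reactant and the product, each at its lowest located minimum.

Which level comes next? Take M06-2X/6-311+G(d,p) as a single point. Here the saddle point stands at a barrier of 29.6 kcal/mol at M06-2X/6-311+G(d,p)//B3LYP-D3(BJ)/def2-SVP in the gas phase, in electronic energy, above the reactant at its lowest located minimum. The step from ring to open chain carries a 16.0 kcal/mol reaction energy at M06-2X/6-311+G(d,p)//B3LYP-D3(BJ)/def2-SVP in the gas phase, in electronic energy, between the reactant and the product, each at its lowest located minimum. Going from B3LYP-D3(BJ)/def2-SVP to M06-2X/6-311+G(d,p)//B3LYP-D3(BJ)/def2-SVP, in electronic energy in the gas phase, raises the barrier, counted from the reactant at its lowest located minimum, by 5.5 kcal/mol.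

Now for the remaining single point, ωB97X-D/6-311+G(d,p). You get a barrier of 29.5 kcal/mol at ωB97X-D/6-311+G(d,p)//B3LYP-D3(BJ)/def2-SVP in the gas phase, in electronic energy, above the reactant at its lowest located minimum. For ring to open chain, the computed value is a 15.7 kcal/mol reaction energy at ωB97X-D/6-311+G(d,p)//B3LYP-D3(BJ)/def2-SVP in the gas phase, in electronic energy, between the reactant and the product, each at its lowest located minimum. Going from B3LYP-D3(BJ)/def2-SVP to ωB97X-D/6-311+G(d,p)//B3LYP-D3(BJ)/def2-SVP, in electronic energy in the gas phase, raises the barrier, counted from the reactant at its lowest located minimum, by 5.4 kcal/mol.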